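`C[Si](C)(C)[C:4](=[CH:9]/[CH:5]=[CH2:10])/[CH:1]=[CH:3]\[CH3:11]`

The forecaster reasoned that this step was a thermal hydrogen shift across a conjugated triene. The drawn structures give its frame. A chain of carbons runs from the methyl carbon C11 through C3, C1, C4, C9 and C5 to the methylene end C10, and a trimethylsilyl group stands on C4. H11 leaves C11 and arrives at C10: the H11-C10 bond forms and the H11-C11 bond breaks. Along the chain, C11-C3, C1-C4 and C9-C5 rise to double bonds, and C3-C1, C4-C9 and C5-C10 drop to single bonds. Reactant and product are both drawn as `C=C/C=C(\C=C/C)[Si](C)(C)C`.

What shape should the transition state have? The forecaster reasoned that the reaction would be degenerate, since a methyl arm and a vinyl arm should simply exchange roles. It reasoned that the energy profile would therefore be exactly symmetric. A symmetric profile should force a central transition state, with H11 equidistant from C11 and C10.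

How long should the two partial bonds be? The forecaster pictured H11 bridging two carbons across a helical arrangement of the triene. Each partial bond should be stretched beyond a normal carbon-hydrogen bond, and the two should be equal in length.

How high should the climb be? The forecaster judged that the helix would let the chain ends approach with ease. It expected a shift of this length to cost less than the shorter hydrogen shifts of dienes. The silyl group should add slightly to the barrier. The count from the lowest conformer should also include the coiling up of an extended chain.

Now the calculation, beginning with the bond that breaks. The path opens with an H11-C11 distance of 1.11 Å at the reactant end of the path. The optimised transition state has an H11-C11 distance of 1.38 Å at the transition state. The forecast of 1.45 Å for H11-C11 was 0.07 Å too long, which counts as a hit.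

Then the bond that forms. The computed product end of the path has an H11-C10 distance of 1.11 Å at the product end of the path, and the transition state has an H11-C10 distance of 1.37 Å at the transition state. The forecast of 1.45 Å for H11-C10 was 0.08 Å too long, which counts as a hit.

Where along the shift does the saddle point stand? For this question and the next, the charges are IAO charges and the bond orders are of Wiberg's kind, in the IAO basis, at B3LYP-D3(BJ)/def2-SVP. The two bonds to the migrating atom appear as H11-C10 with a bond order of 0.46 at the transition state and H11-C11 with a bond order of 0.45. H11-C10 has made 49% of its change in bond order, and H11-C11 has made 52% of its change in bond order. On average the two forming and breaking bonds stand at 51% of their change in bond order. As to the position of the saddle, the blind forecast that the transition state would be central holds: the saddle point is central. At the transition state, H11-C11 and H11-C10 are about equally far along. The computed structure has a synchronicity of 0.96 at the transition state.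

What happens in the carbon chain meanwhile? One set of its bonds appears as C11-C3 with a bond order of 1.37 at the transition state, C1-C4 with a bond order of 1.39 and C9-C5 with a bond order of 1.45. The remaining three appear as C3-C1 with a bond order of 1.45, C4-C9 with a bond order of 1.40 and C5-C10 with a bond order of 1.37. Along the path the bonds change in one stage.

What do the atoms of the shift carry? The migrating atom has 0.14 e on H11 at the reactant end of the path and 0.16 e on H11 at the transition state. The carbon it leaves has -0.39 e on C11 at the reactant end of the path and -0.33 e on C11 at the transition state. The carbon it reaches has -0.28 e on C10 at the reactant end of the path and -0.33 e on C10 at the transition state.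

The last question is the energy. Unless something else is named, an energy here is an electronic energy at ωB97M-V/def2-TZVP on geometries from B3LYP-D3(BJ)/def2-SVP in the gas phase, and a barrier is counted from the reactant at its lowest located minimum. Between the two sides of the step stands a reaction energy of 0.0 kcal/mol in electronic energy between the separate, relaxed molecules of the two sides at ωB97M-V/def2-TZVP//B3LYP-D3(BJ)/def2-SVP in the gas phase.

Does a surrounding medium move the climb? Going from the gas phase to the SMD (solvation model based on density) continuum model of acetonitrile at B3LYP-D3(BJ)/def2-SVP, in electronic energy, moves the barrier, counted from the reactant at its lowest located minimum, by 0.2 kcal/mol, which counts as about the same. Going from the gas phase to the SMD (solvation model based on density) continuum model of toluene at B3LYP-D3(BJ)/def2-SVP, in electronic energy, moves the barrier, counted from the reactant at its lowest located minimum, by 0.1 kcal/mol, which counts as about the same.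

Now the height itself, method by method. With the saddle point and the minima on both sides kept as optimised at B3LYP-D3(BJ)/def2-SVP, the barrier in electronic energy above the reactant at its lowest located minimum in the gas phase comes to 22.0 kcal/mol at B3LYP-D3(BJ)/def2-SVP, 24.7 kcal/mol at B3LYP/6-31G(d), 20.5 kcal/mol at PBE0-D3(BJ)/def2-SVP, 22.3 kcal/mol at PBE0-D3(BJ)/def2-TZVP and 29.7 kcal/mol at ωB97M-V/def2-TZVP. The blind forecast of 24.0 kcal/mol for the barrier in electronic energy above the reactant at its lowest located minimum at ωB97M-V/def2-TZVP//B3LYP-D3(BJ)/def2-SVP in the gas phase was 5.7 kcal/mol too low.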